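`[Cl:3][c:9]1ccc[c:7]([c:6]1-[n:4]1[c:1](nn[n:8]1)[S:2]CC(=O)Nc1c(cccc1)[N+](=O)[O-])[Cl:5]`

Sitting on N4-C6 are a tetrazole ring and a dichlorophenyl ring, and those neighbours are where I start: `[Cl:3][c:9]1ccc[c:7]([c:6]1-[n:4]1[c:1](nn[n:8]1)[S:2]CC(=O)Nc1c(cccc1)[N+](=O)[O-])[Cl:5]`. Next to the axis, C1 bears a sulfur substituent, N8 is bare, C9 bears a chlorine and C7 bears a chlorine. The source of both geometries and energies is a neural network potential, OrbMol v2. Now the rest of the drawing: from S2 an arm runs through a methylene group to an amide carbonyl, and the amide nitrogen carries a benzene ring with a nitro group. That arm hangs off the tetrazole and gives the molecule its tail. The motion is the passage of two joined aromatic rings through a common plane.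

Questions for myself before I read the shapes. Which ring edge goes past which on the way through? How tight do the chlorines get against the sulfur and the bare ring nitrogen? Does the axis bond give, and do the angles at C6 open up? Does the sulfur arm sit still? What does the whole passage cost, going out and coming back?

The twist of one ring against the other is about 75° in the first minimum, 5° at the transition state and about 80° in the second minimum. At the saddle point C1 faces C7 and N8 faces C9. The torsion C1-N4-C6-C9 measures 179° at the saddle. One ring is symmetric about the axis in the drawing, so a turn in the opposite sense brings equivalent atoms together; it was not computed. At the saddle point, where C1 meets C7, S2···Cl5 is down to 2.88 Å. At the saddle point, where N8 meets C9, N8···Cl3 is down to 2.72 Å. At the saddle point N4-C6 stands at 1.45 Å; it is 1.42 Å in the first minimum and 1.42 Å in the second minimum. The angle N4-C6-C7 is 121° in the first minimum, 124° at the transition state and 120° in the second minimum. A turn about S2-C1 comes with the motion. The potential stands in for ωB97M-V in def2-TZVPD.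

Now for the energies. Barriers count from the starting minimum, as gas-phase electronic energy. The passage out costs a barrier of 27.8 kcal/mol. A single initial conformer stands behind the barrier. The step ends 2.0 kcal/mol above its start, and that leaves a barrier of 25.8 kcal/mol for the way back.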